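The forecaster had the structures, the bonds that change, the level and the medium in front of it, and it saw no number from the calculation. The step as drawn is `N#CCC(=O)[N:8]=[S@@:3](c1ccccc1)[CH2:5][CH3:7]>>[CH2:7]=[CH2:5].N#CCC(=O)[NH:8][S:3]c1ccccc1`. As drawn, from left to right, this step is a syn elimination of a sulfilimine over five centres, the nitrogen taking the beta hydrogen, giving an alkene and a sulfenamide.

Reading the left side first, S3 carries three groups: the phenyl ring, the ethyl chain through C5, and N8 through a double bond. N8 in turn carries a carbonyl carbon, and that carbonyl leads through one methylene group to the cyano group. H7 is one of the three hydrogens on C7, the end carbon of the ethyl chain. On the right side the ethyl chain has left as the alkene, the former H7 stands on N8, and S3 keeps the phenyl ring and N8. So H7-N8 forms, H7-C7 breaks, C5-S3 breaks, S3-N8 drops to a single bond, and C7-C5 rises to a double bond.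

The forecaster pictured the nitrogen lone pair reaching across to take H7 from C7 as C5-S3 loosened. It reasoned that the acyl and cyano groups would make the nitrogen less basic and the hydrogen transfer less strongly driven. It expected the phenyl ring to help sulfur as the carbon-sulfur bond stretched. The forecaster judged that the ethyl chain would offer only primary hydrogens and no extra stabilisation of the alkene. The forecaster inferred a figure for the barrier from these opposing effects. Turning to the geometry, the forecaster reasoned that breaking the bond to sulfur, a soft second-row atom, would run ahead of the hydrogen transfer. It expected the carbon-sulfur bond to be extended and the carbon-hydrogen bond to be stretched, with a figure for each. The forecaster concluded that both distances would lie between the reactant and product values and that the transition state would be central.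

Now to the energies: what follows is electronic energy at ωB97M-V/def2-TZVP on geometries from B3LYP-D3(BJ)/def2-SVP in the gas phase, with each barrier counted from the reactant at its lowest located minimum, wherever nothing else is named. Across the whole step the calculation has a 4.8 kcal/mol reaction energy between the separate, relaxed molecules of the two sides, in electronic energy at ωB97M-V/def2-TZVP//B3LYP-D3(BJ)/def2-SVP in the gas phase. The pass between the two sides comes out as a 36.2 kcal/mol barrier above the reactant at its lowest located minimum, in electronic energy at ωB97M-V/def2-TZVP//B3LYP-D3(BJ)/def2-SVP in the gas phase. The blind forecast of 27.0 kcal/mol for the barrier in electronic energy above the reactant at its lowest located minimum at ωB97M-V/def2-TZVP//B3LYP-D3(BJ)/def2-SVP in the gas phase was 9.2 kcal/mol too low.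

What do the changing bonds measure on the way over? The path has a single stage. On the hydrogen side, the optimised structures have H7-C7 measuring 1.10 Å at the reactant end of the path and H7-C7 measuring 1.27 Å at the transition state. The forecast of 1.38 Å for H7-C7 was 0.11 Å too long. On the sulfur side they have C5-S3 measuring 1.84 Å at the reactant end of the path and C5-S3 measuring 2.38 Å at the transition state. The forecast of 2.30 Å for C5-S3 was 0.08 Å too short, which counts as a hit. The new bond to nitrogen appears with H7-N8 measuring 1.46 Å, and the path ends with H7-N8 measuring 1.02 Å at the product end of the path.

Lengths are one measure, and bond orders and charges are another: the charges are IAO charges and the bond orders are of Wiberg's kind, in the IAO basis, at B3LYP-D3(BJ)/def2-SVP. The saddle point has H7-C7 with a bond order of 0.56 at the transition state, C5-S3 with a bond order of 0.44 and H7-N8 with a bond order of 0.33. Between the two carbons stands C7-C5 with a bond order of 1.35. The bond order of H7-C7 at the transition state, 0.56, is larger than that of C5-S3, 0.44. The charges on the heavy atoms at the reacting centre can be read the same way. S3 starts with a charge of 0.86 e on S3 at the reactant end of the path and comes to a charge of 0.55 e on S3 at the transition state. N8 starts with a charge of -0.70 e on N8 at the reactant end of the path and comes to a charge of -0.55 e on N8 at the transition state. C5 starts with a charge of -0.32 e on C5 at the reactant end of the path and comes to a charge of -0.22 e on C5 at the transition state.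

How far has each bond come at the top of the pass? H7-C7 stands at 41% of its change in bond order, and H7-N8 stands at 37% of its change in bond order. Along the path H7-C7 and H7-N8 change together, and H7-C7 and H7-N8 are about equally far along at the transition state. On the sulfur side, C5-S3 stands at 52% of its change in bond order at the transition state. The three forming and breaking bonds have made 43% of their change in bond order on average, and the step has a synchronicity of 0.90 at the transition state. The blind forecast that the transition state would be central holds: this is a central transition state.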